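The groups on and next to the reacting atoms can be read off the reaction as drawn, `C=C[C:6]#[N+:8][O-:4].C/[CH:9]=[N:3]/c1ccc(Cl)cc1>>C=C[C:6]1=[N:8][O:4][C@H:9](C)[N:3]1c1ccc(Cl)cc1`. The step drawn here, read from left to right, is a 1,3-dipolar cycloaddition of a nitrile oxide to an imine. In the nitrile oxide `C=C[C:6]#[N+:8][O-:4]`, C6 carries a vinyl group and is joined by a triple bond to N8, and N8 is joined in turn to O4; N8 bears a formal positive charge and O4 a formal negative charge. In the imine `C/[CH:9]=[N:3]/c1ccc(Cl)cc1`, C9 carries a methyl group and one hydrogen and is joined by a double bond to N3, while N3 carries a phenyl ring with a chlorine atom para to the point of attachment. The carbon-carbon double bond of the vinyl group and the chlorine-bearing ring are drawn unchanged on both sides of the arrow. Two bonds form: C6-N3 links the nitrile oxide carbon to the imine nitrogen, and O4-C9 links the nitrile oxide oxygen to the imine carbon. C6-N8 is a triple bond on the left and a double bond on the right, and N3-C9 drops to a single bond. At the saddle point the reacting atoms form a ring of five atoms. The product `C=C[C:6]1=[N:8][O:4][C@H:9](C)[N:3]1c1ccc(Cl)cc1` contains a new five-membered ring, and the formal charges of the nitrile oxide are gone. In that ring C6 keeps its vinyl group, N3 keeps its aryl group and now has three bonds to carbon, and C9, bearing methyl and hydrogen, is a stereocentre drawn in one configuration. Gas phase, electronic energies, barriers from the separated molecules; the geometries come from B3LYP-D3(BJ)/def2-SVP. This step's barrier reads 3.9 kcal/mol at B3LYP-D3(BJ)/def2-SVP and 7.5 kcal/mol at B3LYP-D3(BJ)/def2-TZVP, a move by +3.6 kcal/mol. Of its class 57 steps are computed alike: for them that move has a median of +3.1 kcal/mol, and eight of ten lie between +2.1 kcal/mol and +4.2 kcal/mol: this step lies inside that span. In eight of ten or more of these steps the class's median, added to the barrier at B3LYP-D3(BJ)/def2-SVP, gave the barrier at B3LYP-D3(BJ)/def2-TZVP to within 1.1 kcal/mol: on a next step of the class computed alike allow for that much. On this step itself 3.9 kcal/mol with the median added gives 7.0 kcal/mol, 0.5 kcal/mol from the 7.5 kcal/mol at B3LYP-D3(BJ)/def2-TZVP: within that allowance; without the median added the miss is 3.6 kcal/mol; this step is one of the 57 steps counted.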